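Groups at the reacting atoms first, as drawn in `Fc1cccc([N+:3]([BH3-:1])=[CH2:2])c1>>Fc1cccc([N:3]([BH2:1])[CH3:2])c1`: N3 carries a phenyl ring with a fluorine meta to it, and its other two neighbours are B1 and C2. As drawn, from left to right, this step is a hydride shift from boron to carbon in the Lewis adduct of a borane and an imine. The step starts from the Lewis adduct of the borane and the imine, and the B-N bond stays; the saddle point and the path are computed here for that adduct alone, in the gas phase. On the left, `[BH3-:1][N+:3](=[CH2:2])c1cccc(F)c1` is neutral overall but has two formal charges, plus on N3 and minus on B1. B1 has four neighbours there: N3 and three hydrogens, H1 among them. C2 is a methylene end with two hydrogens, double-bonded to N3. On the right, `[BH2:1][N:3]([CH3:2])c1cccc(F)c1` has no formal charges. N3 is a neutral nitrogen with three neighbours: the ring, B1 and C2. C2 is a methyl carbon whose third hydrogen is H1, and B1 has two hydrogens and three neighbours in all. B1 and C2 are both bonded to N3, so H1 passes between two atoms on the same nitrogen. H1-C2 is the new bond, and B1-H1 is lost. C2-N3 drops to a single bond. Only the level of the energy changes: the geometries are those of B3LYP-D3(BJ)/def2-SVP; each reaction energy is taken between the reactant and the product, each at its lowest located minimum; the energies are electronic, in the gas phase. From B3LYP-D3(BJ)/def2-SVP to B3LYP-D3(BJ)/def2-TZVP this step's reaction energy goes from -32.8 kcal/mol to -31.4 kcal/mol: a shift of +1.4 kcal/mol. Over 90 counted steps of this class, the shift has its median at +1.3 kcal/mol; +0.9 kcal/mol to +1.6 kcal/mol holds eight of ten; among those counted, this step lies inside that span. For a further step in this class, the reaction energy at B3LYP-D3(BJ)/def2-TZVP is estimated as the one at B3LYP-D3(BJ)/def2-SVP plus 1.3 kcal/mol, usually to within 0.4 kcal/mol, that span's farthest reach from its median; it is the shift's spread that the margin measures: how near either level comes to the true value is another matter. Worked on this step, -32.8 kcal/mol plus 1.3 kcal/mol makes -31.5 kcal/mol, against -31.4 kcal/mol at B3LYP-D3(BJ)/def2-TZVP, a gap of 0.1 kcal/mol, inside the margin.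

How often such an estimate holds was counted on some computed cases of the class; for further cases it may hold less often.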